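Which groups sit at the reacting atoms of `[CH3:9][OH:4].N#CC/[N:8]=[CH:7]/c1ccccc1>>[CH2:9]=[O:4].N#CC[NH:8][CH2:7]c1ccccc1`?

The step drawn here, read from left to right, is an uncatalysed transfer of two hydrogens from an alcohol to an imine.

What does each molecule bring to the reacting atoms? On the left stands methanol, `[CH3:9][OH:4]`. Its carbon C9 bears three hydrogens, H9 among them, and the oxygen O4, which in turn bears H4. The partner, `N#CC/[N:8]=[CH:7]/c1ccccc1`, is an imine, and the double bond C7-N8 is its reacting centre. C7 bears a phenyl ring and one hydrogen. N8 bears a cyanomethyl group, a methylene carbon that carries the cyano group, and it has no hydrogen of its own.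

Which bonds change? Two bonds break, both in methanol: H9-C9 at the carbon and O4-H4 at the oxygen. Two bonds form, both at the imine: H9-C7 at its carbon and H4-N8 at its nitrogen. In the same step, C9-O4 rises to a double bond and C7-N8 drops to a single bond.

Which groups stand outside these changes? The phenyl ring and the cyanomethyl group carry none of the bonds on this list, and they are drawn alike on both sides of the arrow.

What is new on the right? Methanol has become formaldehyde, `[CH2:9]=[O:4]`, with its new carbon-oxygen double bond. The imine has become the secondary amine `N#CC[NH:8][CH2:7]c1ccccc1`, in which C7 bears the new hydrogen (the former H9) and N8 bears the new hydrogen (the former H4).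

Electronic energies in the gas phase, barriers from the separated molecules; both levels on geometries from B3LYP-D3(BJ)/def2-SVP.

-0.1 kcal/mol: by so much this step's barrier moves from M06-2X/def2-TZVP, 32.1 kcal/mol, to ωB97M-V/def2-TZVP, 32.0 kcal/mol.

In its class, 76 steps computed alike, the same change comes to -0.2 kcal/mol in the median and to between -0.6 kcal/mol and +0.1 kcal/mol in eight of ten: this step lies inside that span.

Between M06-2X/def2-TZVP and ωB97M-V/def2-TZVP the class's median move is small, -0.2 kcal/mol: on a next step of this class computed alike it is the allowance that counts: 0.4 kcal/mol around the barrier at M06-2X/def2-TZVP with the median added, as in eight of ten or more of these steps.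

This step's own sum, 31.9 kcal/mol, misses its barrier at ωB97M-V/def2-TZVP by 0.1 kcal/mol: within the allowance; with nothing added the two barriers lie 0.1 kcal/mol apart; this step is itself among the 76 steps counted.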